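Start with what sits on the reacting atoms in `Cl[C:2]([CH:1]=[C:6]=[O:8])=[O:5].c1csc([CH:10]=[O:3])c1>>Cl[C:2]1=[CH:1][C:6](=[O:8])[O:3][C@H:10](c2cccs2)[O:5]1`. On the left, C2 bears a chlorine and the carbonyl oxygen O5, and its neighbour C1 is joined to C6, the central ketene carbon, which carries O8. On the right, C10 is the aldehyde carbon, with O3 on it and a thiophene ring beside it. Which bonds must change? Two bonds must form: O5-C10 and C6-O3. C2-C1 rises to a double bond, and C10-O3, C1-C6 and C2-O5 each drop to a single bond. The product, `O=C1C=C(Cl)O[C@@H](c2cccs2)O1`, carries a six-membered ring. As drawn, from left to right, this step is a [4+2] cycloaddition of an alpha-oxoketene with a carbonyl compound to a 1,3-dioxin-4-one.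

How high should the barrier be? The forecaster reasoned that O3 would feed an in-plane lone pair into an empty in-plane orbital at C6, and that O5 would do the same at C10. It reasoned that interactions in the plane should carry no penalty. The forecaster thought the chlorine on C2 would make C6 even more electrophilic. It argued that the thienyl group should dampen the electrophilicity of C10 and should stabilise the aldehyde. The forecaster concluded that this group should raise the barrier over that of a simple aliphatic aldehyde. For the overall energy, the forecaster expected energy to be released by turning a ketene into an ester carbonyl and a carbon-oxygen pi bond into two sigma bonds. It expected lost conjugation on both partners to offset part of that gain.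

Now you need a convention: energies are given in electronic energy at ωB97M-V/def2-TZVP//B3LYP-D3(BJ)/def2-SVP in the gas phase, unless something else is named, and a barrier is counted from the separated molecules. The calculation finds a 4.6 kcal/mol barrier in electronic energy above the separated molecules at ωB97M-V/def2-TZVP//B3LYP-D3(BJ)/def2-SVP in the gas phase. The blind forecast of 11.0 kcal/mol for the barrier in electronic energy above the separated molecules at ωB97M-V/def2-TZVP//B3LYP-D3(BJ)/def2-SVP in the gas phase was 6.4 kcal/mol too high.

What happens when you change the kind of energy? Next comes a 6.6 kcal/mol barrier in electronic energy with zero-point energy above the separated molecules at ωB97M-V/def2-TZVP//B3LYP-D3(BJ)/def2-SVP in the gas phase. For enthalpy you get a 6.0 kcal/mol barrier in enthalpy above the separated molecules at ωB97M-V/def2-TZVP//B3LYP-D3(BJ)/def2-SVP in the gas phase. Free energy brings you to a 19.5 kcal/mol barrier in free energy (harmonic, 1 atm) above the separated molecules at ωB97M-V/def2-TZVP//B3LYP-D3(BJ)/def2-SVP in the gas phase.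

And the soft vibrations? The treatment of low modes after Grimme gives each vibration an entropy between that of a harmonic oscillator and that of a free rotor, closer to the rotor the softer the vibration, while zero-point energy and enthalpy stay harmonic. That treatment yields a 20.5 kcal/mol barrier in free energy (low modes after Grimme, 1 atm) above the separated molecules at ωB97M-V/def2-TZVP//B3LYP-D3(BJ)/def2-SVP in the gas phase. Change the standard state and you read a 17.6 kcal/mol barrier in free energy (harmonic, 1 M) above the separated molecules at ωB97M-V/def2-TZVP//B3LYP-D3(BJ)/def2-SVP in the gas phase. With both changes you have an 18.6 kcal/mol barrier in free energy (low modes after Grimme, 1 M) above the separated molecules at ωB97M-V/def2-TZVP//B3LYP-D3(BJ)/def2-SVP in the gas phase.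

From where do you count? So far the count began at the separated molecules. The two partners also form a complex, and from there you find an 8.1 kcal/mol barrier in electronic energy above the complex of the two partners at ωB97M-V/def2-TZVP//B3LYP-D3(BJ)/def2-SVP in the gas phase. That same complex also gives a 13.0 kcal/mol barrier in free energy (harmonic, 1 atm) above the complex of the two partners at ωB97M-V/def2-TZVP//B3LYP-D3(BJ)/def2-SVP in the gas phase.

Where does the step lead? The step shows a -12.4 kcal/mol reaction energy in electronic energy between the minima at the two ends of the path at ωB97M-V/def2-TZVP//B3LYP-D3(BJ)/def2-SVP in the gas phase. The path also has a -8.5 kcal/mol reaction energy in electronic energy between the minima at the two ends of the path at B3LYP-D3(BJ)/def2-SVP in the gas phase. You also find a -16.1 kcal/mol reaction energy in electronic energy between the separate, relaxed molecules of the two sides at ωB97M-V/def2-TZVP//B3LYP-D3(BJ)/def2-SVP in the gas phase. The blind forecast of -27.0 kcal/mol for the reaction energy in electronic energy between the separate, relaxed molecules of the two sides at ωB97M-V/def2-TZVP//B3LYP-D3(BJ)/def2-SVP in the gas phase was 10.9 kcal/mol too low.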